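`C1CCC([NH2+:1][BH3-:5])C1.O=[C:8]=[O:7]`

N1 carries the cyclopentyl ring, the boron B5 and two hydrogens, one of them H1, and as drawn it bears a formal positive charge. B5 bears the formal negative charge and three hydrogens, one of them H5. The second molecule is carbon dioxide, with C8 between two oxygens, one of them O7. The whole step reads `C1CCC([NH2+:1][BH3-:5])C1.O=[C:8]=[O:7]>>C1CCC([NH:1][BH2:5])C1.O=[CH:8][OH:7]`.

As drawn, from left to right, this step is a transfer of two hydrogens from an amine borane to carbon dioxide.

Which bonds must change? H1-O7 forms and H5-C8 forms. H1-N1 breaks and B5-H5 breaks. C8-O7 drops to a single bond, and the right side of the drawing carries no formal charges.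

How high is the barrier for this step, and how far does the number differ from level to level? The saddle point and the minima on both sides were optimised at B3LYP-D3(BJ)/def2-SVP, and every other level here is a single point on those geometries. What follows is electronic energy at B3LYP-D3(BJ)/def2-SVP in the gas phase wherever nothing else is named, with each barrier counted from the separated molecules. The barrier in electronic energy above the separated molecules in the gas phase, always with the saddle point and the minima on both sides as optimised at B3LYP-D3(BJ)/def2-SVP, comes to 15.0 kcal/mol at B3LYP-D3(BJ)/def2-SVP, 21.6 kcal/mol at B3LYP/6-31G(d), 17.7 kcal/mol at B3LYP-D3(BJ)/6-31G(d), 18.8 kcal/mol at B3LYP-D3(BJ)/def2-TZVP, 19.8 kcal/mol at M06-2X/6-31G(d) and 20.1 kcal/mol at M06-2X/def2-TZVP.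

What lies between the two sides of the step, level by level? The step carries a reaction energy of -0.8 kcal/mol in electronic energy between the separate, relaxed molecules of the two sides at B3LYP-D3(BJ)/def2-SVP in the gas phase. Next comes a reaction energy of -0.9 kcal/mol in electronic energy between the separate, relaxed molecules of the two sides at B3LYP/6-31G(d)//B3LYP-D3(BJ)/def2-SVP in the gas phase. Then stands a reaction energy of 0.9 kcal/mol in electronic energy between the separate, relaxed molecules of the two sides at B3LYP-D3(BJ)/6-31G(d)//B3LYP-D3(BJ)/def2-SVP in the gas phase. The list goes on with a reaction energy of 0.0 kcal/mol in electronic energy between the separate, relaxed molecules of the two sides at B3LYP-D3(BJ)/def2-TZVP//B3LYP-D3(BJ)/def2-SVP in the gas phase. After it comes a reaction energy of -0.2 kcal/mol in electronic energy between the separate, relaxed molecules of the two sides at M06-2X/6-31G(d)//B3LYP-D3(BJ)/def2-SVP in the gas phase. The last entry is a reaction energy of -1.6 kcal/mol in electronic energy between the separate, relaxed molecules of the two sides at M06-2X/def2-TZVP//B3LYP-D3(BJ)/def2-SVP in the gas phase.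

Which way does each barrier stand from that of the geometry's own level, and by how much? Taking the levels in the order of the barriers, set against B3LYP-D3(BJ)/def2-SVP, B3LYP/6-31G(d)//B3LYP-D3(BJ)/def2-SVP raises the barrier, counted from the separated molecules, by 6.6 kcal/mol, both in electronic energy in the gas phase. Next, set against B3LYP-D3(BJ)/def2-SVP, B3LYP-D3(BJ)/6-31G(d)//B3LYP-D3(BJ)/def2-SVP raises the barrier, counted from the separated molecules, by 2.7 kcal/mol, both in electronic energy in the gas phase. Third in line, set against B3LYP-D3(BJ)/def2-SVP, B3LYP-D3(BJ)/def2-TZVP//B3LYP-D3(BJ)/def2-SVP raises the barrier, counted from the separated molecules, by 3.8 kcal/mol, both in electronic energy in the gas phase. Then, set against B3LYP-D3(BJ)/def2-SVP, M06-2X/6-31G(d)//B3LYP-D3(BJ)/def2-SVP raises the barrier, counted from the separated molecules, by 4.8 kcal/mol, both in electronic energy in the gas phase. Finally, set against B3LYP-D3(BJ)/def2-SVP, M06-2X/def2-TZVP//B3LYP-D3(BJ)/def2-SVP raises the barrier, counted from the separated molecules, by 5.1 kcal/mol, both in electronic energy in the gas phase.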